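A forecaster would first see a four-membered ring of three carbons and one oxygen. The step as drawn is `C[C:3]1(C)[C:1](=O)[O:9][C@H:7]1c1ccccc1F>>C[C:3](C)=[C:1]=O.Fc1ccccc1[CH:7]=[O:9]`. The step drawn here, read from left to right, is a [2+2] cycloreversion of a beta-lactone to a ketene and a carbonyl compound. The labels fix the ring. C1 carries the carbonyl oxygen outside the ring and is bonded to C3 and O9. C3 carries two methyl groups, and C7 carries a hydrogen and an aromatic ring with a fluorine in the ortho position. O9 closes the ring by its bond to C7. Two ring bonds break, C3-C7 and O9-C1, while C3-C1 and C7-O9 each rise to a double bond. C3 ends as the terminal carbon of the ketene and C1 as its central carbon, and C7 and O9 end as the carbonyl group of the aldehyde.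

The forecaster reasoned that the two methyl groups on C3 would stabilize positive character and that the aromatic ring on C7 could stabilize radical or cationic character. The forecaster reasoned that C7 should take on carbonyl character with its neighbour O9 as C3-C7 stretched and that C1 should begin its change into the central ketene carbon. It expected C3-C7 to stretch well beyond a normal single bond. The forecaster judged that O9-C1 should lengthen only moderately, being an ester-type bond that the forming ketene should stabilize. The opening of the small ring and the conjugation of the new aldehyde with the aromatic ring were expected to help the barrier. The forecaster argued that breaking two ring bonds in a four-centre geometry would still carry a considerable cost. It reasoned that the reaction should be endothermic overall, and it concluded that the transition state should be shifted toward the products and so be late.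

The optimised reactant has C3-C7 measuring 1.56 Å at the reactant end of the path. Along the path the ring then opens to C3-C7 measuring 2.52 Å at the transition state. The forecast of 2.20 Å for C3-C7 came out 0.32 Å too short. On the acyl side of the ring, the path begins with O9-C1 measuring 1.37 Å at the reactant end of the path and comes to O9-C1 measuring 1.74 Å at the transition state. Regarding this acyl bond, the forecast of 1.80 Å for O9-C1 came out 0.06 Å too long, which counts as a hit.

Lengths alone leave open how far each bond has travelled, and bond orders take up that question. The bond orders are of Wiberg's kind, in the IAO basis and the charges are IAO charges, at B3LYP-D3(BJ)/def2-SVP. Along the path the bonds change in one stage. The saddle point carries a bond order of 0.21 for C3-C7 at the transition state and a bond order of 0.46 for O9-C1. The two bonds on their way to double bonds stand at a bond order of 1.38 for C3-C1 and a bond order of 1.31 for C7-O9. The charges on the two atoms of the acyl bond can be read at both places on the path. The oxygen has -0.37 e on O9 at the reactant end of the path and -0.42 e on O9 at the transition state. Its partner has 0.52 e on C1 at the reactant end of the path and 0.42 e on C1 at the transition state. Expressed as progress, C3-C7 stands at 78% of its change in bond order, and O9-C1 stands at 56% of its change in bond order. The two breaking bonds have made 67% of their change in bond order on average. The blind forecast that the transition state would be late holds: this is a late transition state.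

The energy of the step comes next. What follows is electronic energy at ωB97M-V/def2-TZVP on geometries from B3LYP-D3(BJ)/def2-SVP in the gas phase wherever nothing else is named, with each barrier counted from the minimum at the reactant end of the path. The computed balance of the whole step is a 31.2 kcal/mol reaction energy in electronic energy between the minima at the two ends of the path at ωB97M-V/def2-TZVP//B3LYP-D3(BJ)/def2-SVP in the gas phase. For the climb to the saddle point, the calculation has a barrier of 61.3 kcal/mol in electronic energy above the minimum at the reactant end of the path at ωB97M-V/def2-TZVP//B3LYP-D3(BJ)/def2-SVP in the gas phase. The blind forecast of 43.0 kcal/mol for the barrier in electronic energy above the minimum at the reactant end of the path at ωB97M-V/def2-TZVP//B3LYP-D3(BJ)/def2-SVP in the gas phase came out 18.3 kcal/mol too low.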